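Question: how does the hydroxymethyl carbon of `CCOC(=O)CO` move from the carbonyl carbon to the carbonyl oxygen, where on the path does the transition state lie, and how high is the barrier?

Start with the structures as drawn. In the reactant `CCO[C:6](=[O:5])[CH2:8]O`, C6 is the carbon of an ester group. It carries the ethoxy oxygen, the doubly bonded oxygen O5 and the methylene carbon C8. C8 in turn bears a hydroxyl group. In the product `CC[O+]=[C-:6][O:5][CH2:8]O`, C8 sits on O5, and C6 keeps only two neighbours, O5 and the ethoxy oxygen. C6 is drawn there with a negative formal charge and the ethoxy oxygen with a positive one. The bond O5-C8 forms and the bond C6-C8 breaks. The bond C6-O5 drops to a single bond, and the bond from C6 to the ethoxy oxygen rises to a double bond as drawn. The three reacting atoms C6, O5 and C8 make up a ring of three atoms at the transition state.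

What would one expect from the structures alone? The forecaster reasoned that a saturated carbon would have to bridge C6 and O5 while the carbonyl group is taken apart. It thought that nothing in the molecule would ease this, since the forecaster pictured no anion, no acid and no conjugating group on C8. The barrier should therefore be what such migrations from carbon to oxygen generally cost, in the forecaster's view. The forecaster judged the step to be strongly uphill, so the transition state should resemble the product. It reasoned that C8 would have to loosen from C6 before it could reach O5, so C6-C8 was expected to change before O5-C8. With a single transition state and no resting place on the way, the path should run in one stage.

Now follow the path from the reactant end. Two conventions are needed for this: barriers are counted from the minimum at the reactant end of the path; unless something else is named they are given in electronic energy, in the gas phase, at B3LYP-D3(BJ)/def2-SVP, and bond orders are Wiberg bond orders in the IAO basis and charges are IAO charges.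

The place to look is the triangle of C6, O5 and C8, on the way up to the summit. In the calculation, 49% into the stretch of the path in which the bonds change, the electronic energy at B3LYP-D3(BJ)/def2-SVP in the gas phase stands at 91.1 kcal/mol above the minimum at the reactant end of the path; O5-C8 is 2.14 Å long (bond order 0.06), C6-C8 is 2.08 Å long (0.63).

Where does the summit lie? The transition state comes at 62% of the stretch of the path in which the bonds change. As to its position, the blind forecast that the transition state would be late does not hold: judged by how far the bond changes have come, the transition state is central.

How high is it? At the top the path shows a barrier of 99.4 kcal/mol in electronic energy above the minimum at the reactant end of the path at B3LYP-D3(BJ)/def2-SVP in the gas phase. A single-point energy on the same geometry yields a barrier of 98.5 kcal/mol in electronic energy above the minimum at the reactant end of the path at ωB97M-V/def2-TZVP//B3LYP-D3(BJ)/def2-SVP in the gas phase. Regarding the height, the blind forecast of 80.0 kcal/mol for the barrier in electronic energy above the minimum at the reactant end of the path at B3LYP-D3(BJ)/def2-SVP in the gas phase was 19.4 kcal/mol too low.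

Do the two bonds to C8 change one by one? At the summit itself, C6-C8 is further along than O5-C8 at the transition state. Over the whole path, the blind forecast that C6-C8 would change before O5-C8 along the path has the numbers leaning in its favour: they put C6-C8 ahead, though not by enough on every measure for a firm call.

What is the profile like? The forecast that the path would run in one stage holds: the path runs in one stage.

What remains is the product end, where the same two distances from C8 are worth reading again. Here 99% into the stretch of the path in which the bonds change, the electronic energy at B3LYP-D3(BJ)/def2-SVP in the gas phase stands at 67.9 kcal/mol above the minimum at the reactant end of the path; O5-C8 is 1.51 Å long (bond order 0.82), C6-C8 is 2.17 Å long (0.04).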